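How far along its path does the saddle point of this step lie, and where does that place the step among others of its class? At the reactant end of the path, before any bond has started to change, the atoms stand as on the left of this scheme: `CC(=O)O[C@H:6]1[CH2:2][CH:1]=[N:4]1>>CC(=O)O/[CH:6]=[N:4]/[CH:1]=[CH2:2]`. As drawn, from left to right, this step is a four-electron ring opening of a 1-azetine.

The reactant is a ring of four atoms: C6, C2, C1 and N4 in that order, with N4 joined back to C6. C1 and N4 carry the one double bond of the ring. C1 bears one hydrogen and is bonded to C2. C2 is a methylene group, with two hydrogens, and stands between C1 and C6. N4 carries no hydrogen and no substituent; its two neighbours are C1 and C6. C6 is the substituted ring carbon: it bears one hydrogen and the oxygen of an acetate group, and it is a stereocentre as drawn. The carbonyl carbon and the methyl group of the acetate are not ring atoms and carry no labels.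

The product is an open chain of the same four labelled atoms, in the order C6, N4, C1, C2. C6 stands at one end of the chain and keeps its hydrogen and its acetate oxygen. C2 stands at the other end as a terminal methylene group. C1 keeps its hydrogen, and N4 stands between two carbons with no substituent of its own. The stereocentre at C6 is gone.

Reading across the scheme gives the changes in the bonds. C2-C6 breaks; this is the ring bond between the methylene carbon and the carbon that bears the acetate oxygen. C2-C1 rises to a double bond. N4-C6 rises to a double bond. C1-N4 drops to a single bond. Every pair of atoms bonded in the product is already bonded in the reactant, so the whole change lies in these four bonds. The bonds inside the acetate group stay as drawn on both sides.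

Counted from the minimum at the reactant end of the path, the energies are electronic, at B3LYP-D3(BJ)/def2-SVP in the gas phase; how far a bond has come is measured by the share made of its change in Wiberg bond order from end to end of the path. 26.2 kcal/mol is the barrier, -12.2 kcal/mol the reaction energy. At the saddle point C2-C6 measures 2.07 Å (bond order 0.55). The breaking bond has come 46% of its way at the saddle point; the 284 steps of its class computed alike show a median of 46%, eight of ten between 44% and 50%: this step lies inside that span. Cut in two at their median reaction energy, -6.2 kcal/mol, these steps part so: the more downhill half has its saddle points at a median of 45%, the other half at 47%: in this class the bonds have come less far at the saddle points of the more downhill steps; this step is of the more downhill half. Three classes computed alike, in the order of their median reaction energies, each with that median and with the median of how far the bonds have come at its saddle points: 118 steps of the kind a 1,3-dipolar cycloaddition of a nitrile oxide to an alkyne: -76.2 kcal/mol, 18%; 614 steps of the kind a hetero-Diels-Alder reaction of a diene with a heterodienophile: -15.4 kcal/mol, 43%; this step's own class, 284 steps: -6.2 kcal/mol, 46%. On a next step of this step's class allow for 4 points to either side of the class's median: eight of ten or more of its steps lie within that; less far the more downhill that next step is.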